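`O=[C:9]=[CH:3]F.FC(F)(F)[CH:4]=[O:8]>>O=[C:9]1[C@@H:3](F)[C@@H:4](C(F)(F)F)[O:8]1`

`C[CH:3]=[C:9]=O.FC(F)(F)[CH:4]=[O:8]>>C[C@H:3]1[C:9](=O)[O:8][C@H:4]1C(F)(F)F`

One class holds both reactions shown: taken from left to right as drawn, either one is a [2+2] cycloaddition of a ketene with a carbonyl compound to a beta-lactone.

The aldehyde is the same in both reactions: its carbonyl carbon C4 carries a trifluoromethyl group, and its carbonyl oxygen is O8. On the left-hand side of the fluoro member, this aldehyde stands beside a ketene with a fluorine atom on C3. On the left-hand side of the methyl member, it stands beside a ketene with a methyl group on C3. In each ketene, C3 is double-bonded to C9, and C9 carries the ketene oxygen. Each right-hand side is a single molecule, a beta-lactone with a four-membered ring. For both members, the right-hand side has two bonds that the left-hand side lacks, C3-C4 and C9-O8. C3-C9 drops to a single bond, and C4-O8 drops to a single bond. The ring links C3 to C4, C4 to O8, O8 to C9 and C9 to C3. The one group that is changed is the substituent on C3: fluorine in the fluoro member, methyl in the methyl member. On both sides it sits directly on an atom whose bonds change: on the left on a ketene carbon, on the right on a ring carbon.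

Reactants and products keep the structures optimised at B3LYP-D3(BJ)/def2-SVP, where their harmonic frequencies are computed as well; the reaction energies compared come from the single level B3LYP-D3(BJ)/def2-SVP, for the gas phase; a reaction energy is, for both members, the difference between the separate, relaxed molecules of the two sides, left-hand side subtracted from right-hand side; two reaction energies within 1.0 kcal/mol of each other are too close to call; otherwise the more negative one is named as the lower; the conditions behind a free energy are an ideal gas at 1 atm for each molecule, and 298.15 K; both reactions join two molecules into one; the entropy lost with the free motion of two molecules enters only the free energy, with a plus sign.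

The fluoro member's reaction energy in electronic energy amounts to -48.4 kcal/mol, the methyl member's to -40.4 kcal/mol, so that the fluoro member lies 8.0 kcal/mol lower.

In free energy the fluoro member shows a reaction energy of -30.1 kcal/mol, the methyl member one of -21.6 kcal/mol; the difference comes to 8.5 kcal/mol, and the lower value belongs to the fluoro member.

The difference, the methyl member's reaction energy less the fluoro member's, is what a formal exchange would cost or give: the methyl member's reaction forwards together with the fluoro member's backwards.

Between electronic energy and free energy the shifts in reaction energy are +18.3 kcal/mol for the fluoro member, +18.8 kcal/mol for the methyl member: the difference goes from +8.0 kcal/mol to +8.5 kcal/mol, a change of 0.5 kcal/mol.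

In this class, where 461 pairs of 357 reactions are counted, signs aside, the median is 18.1 kcal/mol for a reaction energy's shift and 0.3 kcal/mol for a difference's change, and 0.7 kcal/mol bounds the change in eight pairs out of ten; a lower member is named in electronic energy in 393 pairs; in free energy that member stays lower in 378, gives way in none, and the call is too close in 15; this pair is part of that count.

On a further pair from this class, carry the difference in electronic energy over unchanged; eight times out of ten the difference in free energy lies within 0.7 kcal/mol of that; in 378 of the 393 ranked pairs the lower member stays the same; one reaction energy alone shifts by 18.1 kcal/mol in the median, at least double the 0.3 kcal/mol of a difference; the counts compare one setting with the other and give no verdict on the harmonic treatment.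

Held against that rule, this pair's difference changes by 0.5 kcal/mol, within the rule's 0.7 kcal/mol; in electronic energy as in free energy, the lower reaction energy belongs to the fluoro member.

How often such an estimate holds was counted on some computed cases of the class; for further cases it may hold less often.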